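Student: How high is the barrier when `[H]/N=[C:7]([C:6](=O)[OH:1])/[C:9](C)=[CH:3]\C` gives `CCC(C)=C=N` and `O=C=O`, and where does the hydrogen sit at the saddle point?

Tutor: On seeing the structures, the forecaster thought of an acid whose hydrogen would be handed to a carbon of the double bond inside a ring of reacting atoms. Let me set out that reasoning, and then the calculation. The bonds can be read off the drawings. Between reactant and products C3-H1 forms, O1-H1 breaks and C6-C7 breaks. C9-C3 drops to a single bond, and C7-C9 and C6-O1 rise to double bonds. The reacting atoms H1, O1, C6, C7, C9 and C3 make up a ring of six atoms at the transition state.

For the barrier, the forecaster reasoned that C7 is also the carbon of the imine, so that the product would carry a cumulated, energy-rich group. It expected several things to add to the cost. The conjugation between the imine, the alkene and the carboxyl group would be given up. C7 would have to turn toward a linear arrangement while bound into the ring. The forecaster mistakenly thought that the acid hydrogen would also have to leave a favourable contact with the imine nitrogen, whose lone pair in the drawn isomer in fact points away from the carboxyl group. From these points it guessed a barrier above what it would assign to a plain acid of this kind.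

For the geometry, the forecaster pictured H1 as roughly shared between O1 and C3. It argued that the methyl groups on C3 and C9 should support positive character as C3 takes up the hydrogen. It expected both distances to be stretched by about the same amount beyond normal bonds. The forecaster concluded that the transition state would be central.

The RGD1 data set gives the saddle point and the energies: electronic energies at B3LYP-D3/TZVP in the gas phase, each side as the set optimised it, each molecule on its own. Ours, on the set's geometries, are the bond orders (Wiberg, IAO basis) and the IAO charges, at B3LYP-D3(BJ)/def2-SVP. The set assigned the saddle point to this reaction with a trained classifier, and it reports no path followed from it at a DFT level.

We begin with the hydrogen. The optimised saddle point has a C3-H1 distance of 1.22 Å at the transition state. On this new bond to carbon: the forecast of 1.36 Å for C3-H1 was 0.14 Å too long, which counts as a hit. The other side of the hydrogen shows an O1-H1 distance of 1.54 Å. The forecast of 1.30 Å for O1-H1 was 0.24 Å too short. The bond to the departing carboxyl carbon comes with a C6-C7 distance of 1.75 Å.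

Next, how far has each bond changed? In shares of bond order, C3-H1 stands at 62% of its change in bond order, and O1-H1 stands at 72% of its change in bond order. For the carbon-carbon bond, C6-C7 stands at 31% of its change in bond order. Set side by side, at the transition state, C3-H1 is further along than C6-C7, and at the transition state, C6-C7 is less advanced than O1-H1. Over all three, the three forming and breaking bonds have made 55% of their change in bond order on average at the transition state. As to the look of the saddle point, the blind forecast that the transition state would be central holds: this is a central transition state.

Now the energies. For the step as a whole the calculation finds a reaction energy of -4.8 kcal/mol. The way back has a reverse barrier above the separate products that comes to 42.6 kcal/mol. In the forward direction there is a barrier above the reactant that comes to 37.8 kcal/mol. Against that figure, the blind forecast of 45.0 kcal/mol for the barrier was 7.2 kcal/mol too high.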